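Which way round does `C=C[N:1]=[N+:6]=[N-:3]` add to `[CH:8]#[C:2]CC(=O)OC`, and what can I work out before any energy comes in?

Start with the drawing, and look at what sits on each reacting atom. In the azide the chain of nitrogens runs N1, N6, N3. N1 carries the vinyl group, N6 stands in the middle with the formal plus charge, and N3 at the end carries the formal minus charge and no substituent. In the alkyne the triple bond joins C2 and C8. C2 carries a methylene group, and that methylene leads on to the methyl ester group, while C8 carries a hydrogen. Each molecule therefore has one reacting end with a substituent and one without, and the two ends can be paired in two ways.

One pairing is drawn as `C=C[N:1]=[N+:6]=[N-:3].COC(=O)C[C:2]#[CH:8]>>C=C[n:1]1[n:6][n:3][c:2](CC(=O)OC)[cH:8]1`. Here N1-C8 and N3-C2 are the new bonds, and the substituted carbon ends up at the terminal nitrogen, in `C=Cn1cc(CC(=O)OC)nn1`. The other pairing is drawn as `C=C[N:1]=[N+:6]=[N-:3].COC(=O)C[C:2]#[CH:8]>>C=C[n:1]1[n:6][n:3][cH:8][c:2]1CC(=O)OC`. Here N1-C2 and N3-C8 are the new bonds, and the substituted carbon ends up at the substituted nitrogen, in `C=Cn1nncc1CC(=O)OC`. Both products as drawn carry a five-membered ring, and they differ in where the side chain stands on it.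

Several things are open, then. On each path, how far apart are the atoms of the new bonds at the transition state? How high is each barrier? And what can be set side by side at the two transition states?

For the bonds and atoms that come next, bond orders are Wiberg bond orders in the IAO basis and charges are IAO charges, at B3LYP-D3(BJ)/def2-SVP. Take the pairing with the substituted carbon at the terminal nitrogen. Its saddle point shows N1-C8 at 2.21 Å and N3-C2 at 2.17 Å at the transition state of the substituted carbon at terminal nitrogen path. How do its two new bonds stand against each other? At the transition state of the substituted carbon at terminal nitrogen path, N3-C2 and N1-C8 are about equally far along. Now turn to the other pairing, with its own two new bonds: N3-C8 at the transition state of the substituted carbon at substituted nitrogen path, 2.09 Å, is shorter than N1-C2, 2.25 Å. And where do these saddle points lie along their paths? The transition state is early in both paths.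

Now for the energies, the setting, unless another is named: electronic energy, ωB97M-V/def2-TZVP//B3LYP-D3(BJ)/def2-SVP, the gas phase, with a barrier measured from the separated molecules. How high are the two barriers? Going from the substituted carbon at substituted nitrogen path to the substituted carbon at terminal nitrogen path raises the barrier in electronic energy above the separated molecules at ωB97M-V/def2-TZVP//B3LYP-D3(BJ)/def2-SVP in the gas phase by 2.1 kcal/mol, from 18.3 kcal/mol to 20.4 kcal/mol. With that gap in hand, the verdict can be stated: the substituted carbon at substituted nitrogen path is favoured over the substituted carbon at terminal nitrogen path, of the paths computed.

What can we compare at the two saddle points? Begin with N3, the atom that bonds to a different carbon on each path. The charge on N3 at the transition state of the substituted carbon at substituted nitrogen path, -0.13 e, and that at the transition state of the substituted carbon at terminal nitrogen path, -0.15 e, are about the same. Then look at the two carbons. The pairing at the substituted nitrogen has 0.01 e on C2 at the transition state of the substituted carbon at substituted nitrogen path and -0.21 e on C8. The pairing at the terminal nitrogen has -0.03 e on C2 at the transition state of the substituted carbon at terminal nitrogen path and -0.17 e on C8.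

What about the two products? The reaction energy in electronic energy between the separate, relaxed molecules of the two sides at ωB97M-V/def2-TZVP//B3LYP-D3(BJ)/def2-SVP in the gas phase on the substituted carbon at terminal nitrogen path, -75.5 kcal/mol, is lower than that on the substituted carbon at substituted nitrogen path, -73.2 kcal/mol. And the barriers from the other level used in the calculation? The barrier in electronic energy above the separated molecules at B3LYP-D3(BJ)/def2-SVP in the gas phase on the substituted carbon at substituted nitrogen path, 11.3 kcal/mol, is lower than that on the substituted carbon at terminal nitrogen path, 14.2 kcal/mol.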